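As drawn in `C[N-:5][N+:2]#[C:4]C(F)(F)F.COC[C:3]#[C:1]C>>COC[c:3]1[c:4](C(F)(F)F)[n:2][n:5](C)[c:1]1C`, a trifluoromethyl group sits on C4, a methyl group on N5, a methoxymethyl group on C3 and another methyl group on C1. The molecule `C[N-:5][N+:2]#[C:4]C(F)(F)F` is an open chain with three reacting atoms, C4, N2 and N5. C4 is a carbon joined to N2 by a triple bond, and the carbon of the trifluoromethyl group, which carries three fluorine atoms, is bonded to C4. N2 carries the formal positive charge and bears no substituent, while N5 carries the formal negative charge. The other molecule, `COC[C:3]#[C:1]C`, has its triple bond between C3 and C1, and each of these two carbon atoms bears a substituent. The methylene group of the methoxymethyl arm stands next to C3, and the ether oxygen is bonded to that methylene carbon. The step drawn here, read from left to right, is a 1,3-dipolar cycloaddition of a nitrile imine to an alkyne.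

Two bonds form in this step, C4-C3 and N5-C1. C4-C3 is a new bond between the carbon bearing the trifluoromethyl group and the alkyne carbon bearing the methoxymethyl group. N5-C1 is a new bond between the methylated nitrogen and the alkyne carbon bearing the methyl group. No bond breaks, and every atom of the two molecules is kept in the product. In `COC[c:3]1[c:4](C(F)(F)F)[n:2][n:5](C)[c:1]1C`, the atoms C3, C4, N2, N5 and C1 make up a five-membered ring, a pyrazole, and the formal charges of the chain are gone from the drawing. C4-N2 and C3-C1, each drawn triple in the reactants, are ring bonds in this product. The groups stay on the atoms that bore them. Around the ring, the methoxymethyl group on C3 has the trifluoromethyl group on C4 as one neighbour and the methyl group on C1 as the other, the two methyl groups on C1 and N5 stand on adjacent ring atoms, and N2 is the one ring atom with no group. At the saddle point, the reacting atoms C4, C3, C1, N5 and N2 form a ring of five atoms.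

Counted from the complex of the two partners, the energies are electronic, at B3LYP-D3(BJ)/def2-SVP in the gas phase; how far a bond has come is measured by the share made of its change in Wiberg bond order from end to end of the path. This step's barrier is 10.0 kcal/mol and its reaction energy -111.1 kcal/mol. At the saddle point C4-C3 measures 2.35 Å (bond order 0.21) and N5-C1 measures 2.49 Å (bond order 0.16). 15%: so far, on the mean, the two forming bonds have come at the saddle point; over 149 steps of the class, computed alike, the median is 15%, and the middle eight tenths run from 13% to 17%: this step lies inside that span. Up to a reaction energy of -107.9 kcal/mol, their median, these steps make up the more downhill half, with saddle points at a median of 14%; the other half at 16%: 2 points apart, the more downhill half the less far along, but step by step the tie is weak (a correlation of +0.44 between reaction energy and progress; under +0.50): in this class the two halves do not part clearly; this step is of the more downhill half. Its class beside two others computed alike, in the order of their median reaction energies; each gives that median and the median of how far the bonds have come at the saddle points: this step's own class, 149 steps: -107.9 kcal/mol, 15%; 299 steps of the kind a 1,3-dipolar cycloaddition of a sulfine (a thiocarbonyl oxide) to an alkene: -30.6 kcal/mol, 37%; 45 steps of the kind a loss of dihydrogen from a cyclohexa-1,4-diene to an arene: -3.4 kcal/mol, 47%. In this step's class the bonds have come within 2 points of the class's median in eight of ten or more of the steps: so much to allow for on a next step of the class. At the more reliable ωB97M-V/def2-TZVP the median reaction energy for the 1,3-dipolar cycloaddition of a sulfine to an alkene would be about -27 kcal/mol in place of -30.6 kcal/mol.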